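Bonds to make and break in `Cc1ccc(/[CH:3]=[CH:7]/[CH2:5][B:2](C)C)cc1>>Cc1ccc([C@H:3]([B:2](C)C)[CH:7]=[CH2:5])cc1`: B2-C3 forms and B2-C5 breaks. As drawn, from left to right, this step is a 1,3-borotropic shift of an allylboron compound. The reactant is a neutral open-chain molecule whose one ring is a benzene ring. Boron B2 is three-coordinate: it carries two methyl groups, and its third bond goes to C5. C5 is a methylene carbon, bonded to B2, C7 and two hydrogens. C7 bears one hydrogen and is joined to C3 by a double bond, drawn trans, with C5 on one end of that double bond and the benzene ring on the other. C3 bears one hydrogen and the benzene ring, and that ring has a methyl group para to C3. Read along the chain, that gives boron, methylene carbon, two alkene carbons, aryl ring. The three carbons C5, C7 and C3 form the allyl unit, and B2 is attached to its C5 end in the reactant. C5-C7 rises to a double bond. C7-C3 drops to a single bond. The two methyl groups on boron and the methyl group on the ring stay as drawn, and so does the benzene ring. New in the product are the bond from B2 to C3 and the double bond between C7 and C5: C3 now bears boron, hydrogen, the aryl ring and C7, which makes it a stereocentre, drawn as one configuration, and C5 is a terminal methylene. Electronic energies in the gas phase, barriers from the reactant at its lowest located minimum; both levels on geometries from B3LYP-D3(BJ)/def2-SVP. This step's barrier is 12.1 kcal/mol at M06-2X/def2-TZVP and 13.1 kcal/mol at ωB97M-V/def2-TZVP: it moves by +1.0 kcal/mol. Of its class 49 steps are computed alike: for them that move has a median of +1.6 kcal/mol, and eight of ten lie between +1.3 kcal/mol and +1.7 kcal/mol: this step lies under the lower end of that span. Add the class's median to a barrier at M06-2X/def2-TZVP: in eight of ten or more of these steps the sum lay within 0.3 kcal/mol of the barrier at ωB97M-V/def2-TZVP; on a next step of the class allow for as much. For this step the sum did not come within the allowance: 13.7 kcal/mol, 0.6 kcal/mol from its barrier at ωB97M-V/def2-TZVP; taken as it is, the barrier at M06-2X/def2-TZVP misses that at ωB97M-V/def2-TZVP by 1.0 kcal/mol; this step is one of the 49 steps counted.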